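`C/[C:8](C[CH2:7][CH:9]=O)=[N:2]/N`

As drawn, the two reactants share one skeleton: a carbon-nitrogen double bond between C8 and N2, a methyl group on C8, and a two-carbon tether from C8 to the aldehyde carbon C9, whose neighbour in the chain is the methylene C7. The amino member is `C/[C:8](C[CH2:7][CH:9]=O)=[N:2]/N`, the methyl member `C/[N:2]=[C:8](/C)C[CH2:7][CH:9]=O`. The one change sits on N2, an atom that itself acquires a bond. In both products, `C[C:8]1([N:2](N)[CH:9]=O)C[CH2:7]1` and `C[N:2]([CH:9]=O)[C:8]1(C)C[CH2:7]1`, C7-C8 forms and closes a three-membered ring. C9-N2 forms and places the formyl group on nitrogen. C7-C9 breaks. The four reacting atoms make up a ring of four at the saddle point.

From the structures alone, the forecaster reasoned that N2 acts as the nucleophile toward C9 and should take on partial positive charge at the saddle point. A methyl group was expected to push electron density toward N2 and to make that charge tolerable. The forecaster argued that an amino group pulls density from the atom that bears it, and that its own lone pair would deliver density to C8 and not to N2. It reasoned further that a richer C8 would resist the arriving C7. The methyl member should therefore have the lower barrier, by a moderate margin.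

On the convention for the energies: barriers are counted from the reactant as the data set optimised it on its own; unless something else is named they are given in electronic energy, in the gas phase, at B3LYP-D3/TZVP. The energies are the RGD1 data set's own, at B3LYP-D3/TZVP; the set assigned each saddle point to its reaction with a trained classifier and reports no path followed from any of them at a DFT level; bond orders and charges are ours, at B3LYP-D3(BJ)/def2-SVP on the data set's geometries. The calculation gives the effect of the change on N2 directly: the barrier in electronic energy at B3LYP-D3/TZVP in the gas phase (above the reactant as the data set optimised it on its own) of the amino member lies 5.5 kcal/mol above that of the methyl member. On the two barriers side by side: the blind forecast that the methyl member would have the lower barrier holds: the barrier in electronic energy at B3LYP-D3/TZVP in the gas phase (above the reactant as the data set optimised it on its own) for the methyl member, 70.3 kcal/mol, is lower than that for the amino member, 75.8 kcal/mol. On the size of the gap: the blind forecast of 3.0 kcal/mol for the gap by which the methyl member would lie below the other, both barriers taken in electronic energy at B3LYP-D3/TZVP in the gas phase (above the reactant as the data set optimised it on its own), came out 2.5 kcal/mol too small.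

The two saddle points can now be set side by side. For what is meant by bond order below, bond orders are Wiberg bond orders in the IAO basis, at B3LYP-D3(BJ)/def2-SVP on the data set's geometries. The varied group stands on N2. The bond to ask about next is C9-N2, and the calculation finds that C9-N2 at the transition state of the methyl member, 1.72 Å, is shorter than that bond at the transition state of the amino member, 1.78 Å. C9 is also the atom from which C7 is released, and for that bond C7-C9 at the transition state of the amino member, 2.13 Å, is longer than that bond at the transition state of the methyl member, 2.04 Å. In terms of bond order, the share of its change in bond order that C7-C9 has made at the transition state of the amino member, 60%, is larger than that at the transition state of the methyl member, 52%. Within each member, the calculation finds that C7-C9 and C9-N2 are about equally far along at the transition state of the methyl member, and that at the transition state of the amino member, C7-C9 is further along than C7-C8. For the remaining quantities, the two members are about the same in the C7-C8 distance, the share of its change in bond order that C7-C8 has made and the share of its change in bond order that C9-N2 has made, all at the transition state. On the position of the saddle point, the transition state is central in both members. For the product side the calculation finds that the reaction energy in electronic energy at B3LYP-D3/TZVP in the gas phase (between the molecules of the two sides, each as the data set optimised it on its own) for the methyl member, -2.7 kcal/mol, is lower than that for the amino member, 5.6 kcal/mol.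

Which distance at the transition state goes with the barrier in this pair?

In this pair the lower barrier in electronic energy at B3LYP-D3/TZVP in the gas phase goes with the shorter C9-N2 distance at the transition state.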